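`C[C:5]1=[C:2](c2ccc(F)cc2)[O:4][C:1](=[O:8])[C:3]1=[O:7]`

I start with the groups. A methyl group sits on C5 and a fluorophenyl group sits on C2, and C5 and C2 share a double bond. O4 joins C2 to C1, and C1 carries O8 as a carbonyl oxygen. C3 carries O7, also as a carbonyl oxygen. The drawn ring has five atoms: C1, C3, C5, C2 and O4.

Here is the step: `C[C:5]1=[C:2](c2ccc(F)cc2)[O:4][C:1](=[O:8])[C:3]1=[O:7]>>C[C:5]([C:2](c1ccc(F)cc1)=[O:4])=[C:3]=[O:7].[C-:1]#[O+:8]`.

The step drawn here, read from left to right, is a loss of carbon monoxide from a furan-2,3-dione to an alpha-oxoketene.

Now I read the changes off the two sides. Two bonds break, O4-C1 and C1-C3. C1-O8 rises to a triple bond, and C1 and O8 end up as carbon monoxide, the second product. O4-C2 rises to a double bond, and C2 becomes a ketone carbon that still bears the fluorophenyl group. C5-C2 drops to a single bond. C3-C5 rises to a double bond, which gives the ketene unit. C5 keeps its methyl group.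

That settles the bonds. Energies are next. The saddle point and the minima on both sides were optimised at B3LYP-D3(BJ)/def2-SVP, and every other level here is a single point on those geometries. How high is this saddle point? How far does the number differ from level to level? Energies are given in electronic energy at B3LYP-D3(BJ)/def2-SVP in the gas phase, unless something else is named, and a barrier is counted from the reactant at its lowest located minimum.

I begin at the level of the optimisation, where the calculation gives a barrier of 35.8 kcal/mol in electronic energy above the reactant at its lowest located minimum at B3LYP-D3(BJ)/def2-SVP in the gas phase. Now I swap the basis set alone. That single point yields a barrier of 33.8 kcal/mol in electronic energy above the reactant at its lowest located minimum at B3LYP-D3(BJ)/6-31G(d)//B3LYP-D3(BJ)/def2-SVP in the gas phase.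

Three levels remain, each with another functional and another basis set. I take them one at a time. The next one brings a barrier of 39.3 kcal/mol in electronic energy above the reactant at its lowest located minimum at PBE0-D3(BJ)/def2-TZVP//B3LYP-D3(BJ)/def2-SVP in the gas phase. Then I note a barrier of 33.1 kcal/mol in electronic energy above the reactant at its lowest located minimum at M06-2X/6-311+G(d,p)//B3LYP-D3(BJ)/def2-SVP in the gas phase. The remaining one returns a barrier of 34.7 kcal/mol in electronic energy above the reactant at its lowest located minimum at ωB97X-D/6-311+G(d,p)//B3LYP-D3(BJ)/def2-SVP in the gas phase.

Now I leave the saddle point and look at the two ends of the step, in the same order of levels. The calculation has a reaction energy in electronic energy between the separate, relaxed molecules of the two sides at B3LYP-D3(BJ)/def2-SVP in the gas phase that comes to 25.1 kcal/mol. Swapping the basis set yields a reaction energy in electronic energy between the separate, relaxed molecules of the two sides at B3LYP-D3(BJ)/6-31G(d)//B3LYP-D3(BJ)/def2-SVP in the gas phase that comes to 24.5 kcal/mol. The next level has a reaction energy in electronic energy between the separate, relaxed molecules of the two sides at PBE0-D3(BJ)/def2-TZVP//B3LYP-D3(BJ)/def2-SVP in the gas phase that comes to 27.3 kcal/mol. After it I write down a reaction energy in electronic energy between the separate, relaxed molecules of the two sides at M06-2X/6-311+G(d,p)//B3LYP-D3(BJ)/def2-SVP in the gas phase that comes to 15.7 kcal/mol. The remaining level gives a reaction energy in electronic energy between the separate, relaxed molecules of the two sides at ωB97X-D/6-311+G(d,p)//B3LYP-D3(BJ)/def2-SVP in the gas phase that comes to 18.4 kcal/mol.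

I go back to the barrier and ask for each shift, level by level. With the basis set swapped, set against B3LYP-D3(BJ)/def2-SVP, B3LYP-D3(BJ)/6-31G(d)//B3LYP-D3(BJ)/def2-SVP lowers the barrier, counted from the reactant at its lowest located minimum, by 1.9 kcal/mol, both in electronic energy in the gas phase. For the next level, set against B3LYP-D3(BJ)/def2-SVP, PBE0-D3(BJ)/def2-TZVP//B3LYP-D3(BJ)/def2-SVP raises the barrier, counted from the reactant at its lowest located minimum, by 3.6 kcal/mol, both in electronic energy in the gas phase. Then comes the one after it: set against B3LYP-D3(BJ)/def2-SVP, M06-2X/6-311+G(d,p)//B3LYP-D3(BJ)/def2-SVP lowers the barrier, counted from the reactant at its lowest located minimum, by 2.7 kcal/mol, both in electronic energy in the gas phase. I close the list with the remaining level: set against B3LYP-D3(BJ)/def2-SVP, ωB97X-D/6-311+G(d,p)//B3LYP-D3(BJ)/def2-SVP lowers the barrier, counted from the reactant at its lowest located minimum, by 1.1 kcal/mol, both in electronic energy in the gas phase.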